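Let us start with what sits where in `CCC[C:5]([CH:2]=[CH2:1])=[CH2:8].FC[CH:4]=[O:9]>>CCC[C:5]1=[CH:2][CH2:1][O:9][C@H:4](CF)[CH2:8]1`. A propyl group sits on C5, and C5 is double-bonded to the methylene end C8. Its neighbour C2 carries only a hydrogen and is double-bonded to the other methylene end, C1. On the second molecule, the carbonyl carbon C4 bears a fluoromethyl group and is double-bonded to O9. Reading across the arrow, C8-C4 forms and C1-O9 forms. C5-C2 rises to a double bond. C8-C5 drops to a single bond, C2-C1 drops to a single bond and C4-O9 drops to a single bond. The product `CCCC1=CCO[C@H](CF)C1` holds a six-membered ring.

The step drawn here, read from left to right, is a hetero-Diels-Alder reaction of a diene with a heterodienophile.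

From the structures one would expect a carbonyl to be a reluctant partner for a plain hydrocarbon diene, because its carbon-oxygen double bond should be strong and the orbital match should be mediocre. The forecaster reasoned that the fluoromethyl group would help a little and that the propyl group would raise the donor level slightly. The forecaster assumed that reaching the reactive diene conformation would add a cost of its own. For the far end of the path, the forecaster reasoned that trading a carbonyl pi bond for a carbon-oxygen sigma bond would pay less than the all-carbon case. One would expect the reaction energy to be clearly smaller than for a carbocyclic ring closure.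

Now we turn to numbers. Here the level is ωB97M-V/def2-TZVP//B3LYP-D3(BJ)/def2-SVP in the gas phase, energies are told in electronic energy and a barrier is measured from the separated molecules, save where something else is named. The saddle point is endo, with the reacting atoms in a ring of six. The calculation puts the climb to it at a 19.8 kcal/mol barrier above the separated molecules, in electronic energy at ωB97M-V/def2-TZVP//B3LYP-D3(BJ)/def2-SVP in the gas phase. The blind forecast of 27.0 kcal/mol for the barrier in electronic energy above the separated molecules at ωB97M-V/def2-TZVP//B3LYP-D3(BJ)/def2-SVP in the gas phase was 7.2 kcal/mol too high.

Let us walk along the kinds of energy. The first stop is a 22.1 kcal/mol barrier above the separated molecules, in electronic energy with zero-point energy at ωB97M-V/def2-TZVP//B3LYP-D3(BJ)/def2-SVP in the gas phase. Next on the board comes a 21.1 kcal/mol barrier above the separated molecules, in enthalpy at ωB97M-V/def2-TZVP//B3LYP-D3(BJ)/def2-SVP in the gas phase. The free energy of activation is the difference in free energy between the transition state and the separated reactants at a given temperature and standard state. We write down a 35.5 kcal/mol barrier above the separated molecules, in free energy (harmonic, 1 atm) at ωB97M-V/def2-TZVP//B3LYP-D3(BJ)/def2-SVP in the gas phase. Treating the low modes differently, we reach a 35.8 kcal/mol barrier above the separated molecules, in free energy (low modes after Grimme, 1 atm) at ωB97M-V/def2-TZVP//B3LYP-D3(BJ)/def2-SVP in the gas phase. The other standard state brings us to a 33.6 kcal/mol barrier above the separated molecules, in free energy (harmonic, 1 M) at ωB97M-V/def2-TZVP//B3LYP-D3(BJ)/def2-SVP in the gas phase. Our last entry in this column is a 33.9 kcal/mol barrier above the separated molecules, in free energy (low modes after Grimme, 1 M) at ωB97M-V/def2-TZVP//B3LYP-D3(BJ)/def2-SVP in the gas phase.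

Now we keep the structures and change the method. Level after level on the same structures (the saddle point and the minima on both sides, from B3LYP-D3(BJ)/def2-SVP), the barrier in electronic energy above the separated molecules in the gas phase reads 13.4 kcal/mol at B3LYP-D3(BJ)/def2-SVP, 19.2 kcal/mol at B3LYP/6-31G(d), 15.7 kcal/mol at M06-2X/6-31G(d), 19.9 kcal/mol at M06-2X/def2-TZVP and 19.8 kcal/mol at ωB97M-V/def2-TZVP. Taking the shifts one by one, from B3LYP-D3(BJ)/def2-SVP to B3LYP/6-31G(d)//B3LYP-D3(BJ)/def2-SVP the barrier, counted from the separated molecules, rises by 5.8 kcal/mol; both barriers are in electronic energy in the gas phase. Next, from B3LYP-D3(BJ)/def2-SVP to M06-2X/6-31G(d)//B3LYP-D3(BJ)/def2-SVP the barrier, counted from the separated molecules, rises by 2.3 kcal/mol; both barriers are in electronic energy in the gas phase. Finally for this column, from B3LYP-D3(BJ)/def2-SVP to M06-2X/def2-TZVP//B3LYP-D3(BJ)/def2-SVP the barrier, counted from the separated molecules, rises by 6.5 kcal/mol; both barriers are in electronic energy in the gas phase.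

The continuum solvents come last. Going from the gas phase to a conductor-like polarizable continuum model of toluene at B3LYP-D3(BJ)/def2-SVP, in electronic energy, moves the barrier, counted from the separated molecules, by 0.6 kcal/mol: the two values count as about the same. Going from the gas phase to the SMD (solvation model based on density) continuum model of toluene at B3LYP-D3(BJ)/def2-SVP, in electronic energy, moves the barrier, counted from the separated molecules, by 0.4 kcal/mol: the two values count as about the same. Going from the gas phase to the SMD (solvation model based on density) continuum model of acetonitrile at B3LYP-D3(BJ)/def2-SVP, in electronic energy, moves the barrier, counted from the separated molecules, by 0.9 kcal/mol: the two values count as about the same.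

So where does the step lead? The path closes with a -25.4 kcal/mol reaction energy between the minima at the two ends of the path, in electronic energy at B3LYP-D3(BJ)/def2-SVP in the gas phase. It ends with a -26.6 kcal/mol reaction energy between the minima at the two ends of the path, in electronic energy at ωB97M-V/def2-TZVP//B3LYP-D3(BJ)/def2-SVP in the gas phase. The two sides show a -31.3 kcal/mol reaction energy between the separate, relaxed molecules of the two sides, in electronic energy at ωB97M-V/def2-TZVP//B3LYP-D3(BJ)/def2-SVP in the gas phase. The blind forecast of -22.0 kcal/mol for the reaction energy in electronic energy between the separate, relaxed molecules of the two sides at ωB97M-V/def2-TZVP//B3LYP-D3(BJ)/def2-SVP in the gas phase was 9.3 kcal/mol too high.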